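Student: Which bonds change in this step, and how far does its barrier depend on the way the energy is calculated?

Tutor: On the left stand the amine borane `[BH3-][NH3+]` and the aldehyde `COc1ccccc1CC=O`, and the whole reaction as drawn is `[BH3-:1][NH3+:4].COc1ccccc1C[CH:9]=[O:5]>>[BH2:1][NH2:4].COc1ccccc1C[CH2:9][OH:5]`. The step drawn here, read from left to right, is a transfer of two hydrogens from an amine borane to a carbonyl group.

Look at what sits on the reacting atoms. The amine borane consists of boron B1 and nitrogen N4, joined by one bond, with a formal minus charge on B1 and a formal plus charge on N4. B1 carries three hydrogens, among them H1, and N4 carries three, among them H4. In the aldehyde, the carbonyl group is made up of C9 and O5. C9 bears one hydrogen and a methylene group, and that methylene group links C9 to a benzene ring. The neighbouring ring carbon carries a methoxy group. None of the bonds of the methylene group, the ring or the methoxy group changes.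

Now the bonds that do change. H1 passes from B1 to C9 and H4 passes from N4 to O5, both in the same step. B1-H1 breaks and H1-C9 forms. H4-N4 breaks and H4-O5 forms. C9-O5 drops to a single bond. B1-N4 is drawn as a single bond on both sides.

On the right stands the alcohol `COc1ccccc1C[CH2:9][OH:5]`, in which C9 now bears two hydrogens and O5 bears the former H4. Beside it stands `[BH2:1][NH2:4]`, where B1 and N4 each bear two hydrogens and neither atom has a formal charge.

Counted from the complex of the two partners: electronic energies, gas phase, geometries from B3LYP-D3(BJ)/def2-SVP throughout. Counted from the separated molecules this step's barrier at B3LYP-D3(BJ)/def2-SVP is negative, -1.2 kcal/mol: the two first bind to a complex 14.2 kcal/mol below them, and the saddle point still lies below where they started; so the barriers here count from that complex. Keep basis-set superposition in mind: with a double-zeta basis, partners that sit close use each other's basis functions, so the complex and the saddle point both come out a few kcal/mol too low relative to the separated molecules. At B3LYP-D3(BJ)/def2-SVP this step's barrier is 13.0 kcal/mol, at ωB97M-V/def2-TZVP 15.9 kcal/mol: a move by +2.9 kcal/mol. In its class, 155 steps computed alike, the same change comes to +3.4 kcal/mol in the median and to between +2.4 kcal/mol and +4.3 kcal/mol in eight of ten: this step lies inside that span. A next step of this class computed alike: its barrier at B3LYP-D3(BJ)/def2-SVP plus the class's median, give or take 1.0 kcal/mol, is what to expect at ωB97M-V/def2-TZVP: it held in eight of ten or more of these steps. For this step the sum is 16.4 kcal/mol and the barrier at ωB97M-V/def2-TZVP 15.9 kcal/mol: 0.5 kcal/mol apart, within the allowance; with nothing added the two barriers lie 2.9 kcal/mol apart; this step is itself among the 155 steps counted.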